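The reaction as drawn is `C/[N+:3]([CH2-:8])=[CH:5]/[C:7](C)=O.CO/[CH:1]=[CH:2]/C>>CO[C@@H:1]1[CH2:8][N:3](C)[C@H:5]([C:7](C)=O)[C@H:2]1C`. As drawn, from left to right, this step is a 1,3-dipolar cycloaddition of an azomethine ylide to an alkene. On the ylide, C5 carries one hydrogen and an acetyl group, whose carbonyl carbon is C7, and C8 is a methylene end with a formal negative charge. Between them stands N3, which bears a methyl group and a formal positive charge and is double-bonded to C5. On the alkene, C1 carries a methoxy group and one hydrogen, and C2 carries a methyl group and one hydrogen; the methoxy and methyl groups stand trans across the double bond as drawn. Two bonds form: C5-C2 joins the acetyl-bearing end of the ylide to the methyl-bearing alkene carbon, and C8-C1 joins the methylene end to the methoxy-bearing carbon. C2-C1 drops to a single bond, and so does N3-C5. The product is a five-membered ring of C1, C8, N3, C5 and C2, and it carries no formal charges. It is drawn with a defined configuration at C1, C2 and C5. Every barrier is taken from the separated molecules; the geometries are those optimised in the gas phase, and a solvent model enters by single-point energies on them; every barrier here is an electronic energy at B3LYP-D3(BJ)/def2-SVP. This step's numbers are for its endo transition state, which lies above the exo one. Endo and exo go by the alkene's methyl group here, and not by its ether group. This step's barrier is 6.4 kcal/mol in the gas phase and 8.0 kcal/mol in a conductor-like polarizable continuum model of toluene, and the shift is +1.6 kcal/mol. In the class as counted, 168 steps, the median of the shifts is +1.3 kcal/mol, and +0.9 kcal/mol to +1.9 kcal/mol is the span of eight in ten; this step, itself counted, lies within that span. If a further step of this class is in question, the estimate of the barrier in the conductor-like model of toluene is the value in the gas phase plus 1.3 kcal/mol; that estimate has a margin of 0.6 kcal/mol, the farthest that the span runs from its median; what the margin covers is the shift's spread among the counted steps, not a model's error. Worked through for this step, 6.4 kcal/mol plus 1.3 kcal/mol equals 7.7 kcal/mol, beside 8.0 kcal/mol computed in the conductor-like model of toluene, and that leaves 0.3 kcal/mol, inside the margin; with nothing added the gap would be 1.6 kcal/mol.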